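The case under discussion joins two small molecules, and its reacting atoms can be placed from the drawing alone. In the azide `N#CC[N:8]=[N+:6]=[N-:2]`, N8 bears a methylene group that carries the cyano group, N6 stands in the middle of the chain, and N2 is the terminal nitrogen. In the alkyne `CCOC(=O)C[C:7]#[CH:4]`, C4 is the terminal carbon and bears a hydrogen, while C7 bears a methylene group that carries the ethyl ester group. The step as drawn reads `N#CC[N:8]=[N+:6]=[N-:2].CCOC(=O)C[C:7]#[CH:4]>>CCOC(=O)C[c:7]1[n:2][n:6][n:8](CC#N)[cH:4]1`. As drawn, from left to right, this step is a 1,3-dipolar cycloaddition of an azide to an alkyne. Two bonds form, N8-C4 and N2-C7, and each end of the azide chain thereby meets one alkyne carbon. The product holds a five-membered ring of three nitrogens and two carbons, with the cyanomethyl group on N8, the ester-bearing methylene group on C7 and the hydrogen on C4.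

The saddle point and the minima on both sides were optimised at B3LYP-D3(BJ)/def2-SVP in gas phase, and every other level in this discussion is a single point on those geometries. Three questions are open. How high is the barrier at the geometry's own level? What do the other levels give on the same geometries? And how far does each of them stand from the geometry's own level? What follows is electronic energy at B3LYP-D3(BJ)/def2-SVP in the gas phase, with each barrier counted from the separated molecules, wherever nothing else is named. For the step itself, the calculation finds a barrier that comes to 13.3 kcal/mol in electronic energy above the separated molecules at B3LYP-D3(BJ)/def2-SVP in the gas phase. The first single point changes the basis set alone and returns a barrier that comes to 16.7 kcal/mol in electronic energy above the separated molecules at B3LYP-D3(BJ)/def2-TZVP//B3LYP-D3(BJ)/def2-SVP in the gas phase. A second functional enters next, with two basis sets. The first of these yields a barrier that comes to 18.7 kcal/mol in electronic energy above the separated molecules at ωB97X-D/6-311+G(d,p)//B3LYP-D3(BJ)/def2-SVP in the gas phase. The other yields a barrier that comes to 21.0 kcal/mol in electronic energy above the separated molecules at ωB97X-D/def2-TZVP//B3LYP-D3(BJ)/def2-SVP in the gas phase. A third functional completes the series, and its single point delivers a barrier that comes to 19.0 kcal/mol in electronic energy above the separated molecules at ωB97M-V/def2-TZVP//B3LYP-D3(BJ)/def2-SVP in the gas phase.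

Now the other end of the step: what does each level assign to the passage from the separated reactants to the product? The calculation assigns the step a -77.5 kcal/mol reaction energy in electronic energy between the separate, relaxed molecules of the two sides at B3LYP-D3(BJ)/def2-SVP in the gas phase. The single point that changes the basis set alone returns a -69.1 kcal/mol reaction energy in electronic energy between the separate, relaxed molecules of the two sides at B3LYP-D3(BJ)/def2-TZVP//B3LYP-D3(BJ)/def2-SVP in the gas phase. The second functional gives a -77.9 kcal/mol reaction energy in electronic energy between the separate, relaxed molecules of the two sides at ωB97X-D/6-311+G(d,p)//B3LYP-D3(BJ)/def2-SVP in the gas phase with its first basis set. Its other basis set gives a -75.7 kcal/mol reaction energy in electronic energy between the separate, relaxed molecules of the two sides at ωB97X-D/def2-TZVP//B3LYP-D3(BJ)/def2-SVP in the gas phase. The third functional gives a -76.7 kcal/mol reaction energy in electronic energy between the separate, relaxed molecules of the two sides at ωB97M-V/def2-TZVP//B3LYP-D3(BJ)/def2-SVP in the gas phase.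

What remains is how far each single-point barrier stands from the geometry's own barrier, level by level, in the same order. From B3LYP-D3(BJ)/def2-SVP to B3LYP-D3(BJ)/def2-TZVP//B3LYP-D3(BJ)/def2-SVP the barrier, counted from the separated molecules, rises by 3.4 kcal/mol; both barriers are in electronic energy in the gas phase. For the second functional, from B3LYP-D3(BJ)/def2-SVP to ωB97X-D/6-311+G(d,p)//B3LYP-D3(BJ)/def2-SVP the barrier, counted from the separated molecules, rises by 5.4 kcal/mol; both barriers are in electronic energy in the gas phase. With its other basis set, from B3LYP-D3(BJ)/def2-SVP to ωB97X-D/def2-TZVP//B3LYP-D3(BJ)/def2-SVP the barrier, counted from the separated molecules, rises by 7.7 kcal/mol; both barriers are in electronic energy in the gas phase. For the third functional, from B3LYP-D3(BJ)/def2-SVP to ωB97M-V/def2-TZVP//B3LYP-D3(BJ)/def2-SVP the barrier, counted from the separated molecules, rises by 5.7 kcal/mol; both barriers are in electronic energy in the gas phase.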